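Begin at the reactant end of the path, before any bond has started to change. What do you have in front of you? The whole step, as drawn, is `C[C@@:8](C1OCCO1)([CH2:6][CH:4]=[CH2:1])[CH:7]=[CH2:5]>>C/[C:8](C1OCCO1)=[CH:7]/[CH2:5][CH2:1][CH:4]=[CH2:6]`. The step drawn here, read from left to right, is a Cope rearrangement.

Now read the reactant with me. Where is the reacting unit? Walk along the chain of six carbons. C1 is a terminal methylene carbon, double-bonded to C4. C4 is joined to the methylene carbon C6, C6 is joined to C8, and C8 is joined to C7. C7 is double-bonded to C5, the other terminal methylene carbon. So you are looking at a diene whose double bonds, C1-C4 and C7-C5, are separated by the two carbons C6 and C8.

What does this chain carry? Look at C8: it has no hydrogen, and beyond its two chain neighbours it bears a methyl group and a cyclic acetal. The acetal carbon attached to C8 belongs to a five-membered ring, closed by two oxygen atoms and a two-carbon bridge. The other chain atoms carry hydrogen alone: one each on C4 and C7, two each on C1, C5 and C6.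

Which bonds change? The new bond is C1-C5, which forms between the two methylene ends. The bond that breaks is C6-C8. C4-C6 rises to a double bond, and C8-C7 rises to a double bond. C1-C4 drops to a single bond, and C7-C5 drops to a single bond.

What stands at the other end of the path? Again an open-chain diene. C6 is now a terminal methylene carbon, double-bonded to C4. C1 and C5 are two neighbouring methylene groups in the chain. C8 is now double-bonded to C7, and it still bears the methyl group and the acetal, whose ring appears unchanged in the product as drawn. At the saddle point the six atoms C1, C4, C6, C8, C7 and C5 form a ring with a chair shape.

A bond's progress is the share made of its change in Wiberg bond order from end to end of the path; the energies, electronic, in the gas phase, at B3LYP-D3(BJ)/def2-SVP, count from the minimum at the reactant end of the path. This step's barrier is 30.6 kcal/mol and its reaction energy -1.9 kcal/mol. At the saddle point C1-C5 measures 2.12 Å (bond order 0.44) and C6-C8 measures 2.11 Å (bond order 0.45). On the mean the two forming and breaking bonds have come 49% of their way at the saddle point; the 509 steps of its class computed alike show a median of 49%, eight of ten between 47% and 53%: this step lies inside that span. Of these steps the half with a reaction energy of -2.0 kcal/mol or under has its saddle points at a median of 48%, the other half at 50%: in this class the bonds have come less far at the saddle points of the steps with the lower reaction energies; this step is of the half with the higher reaction energies. Taken class by class, 87 classes computed alike: the classes' saddle points lie at a median of 27% in the third with the most downhill median reaction energies (-107.9 kcal/mol to -31.5 kcal/mol), 39% in the middle third, 51% in the third at the uphill end (-9.5 kcal/mol to +39.7 kcal/mol); this step's class, at -2.0 kcal/mol, belongs to the last third; for related steps textbooks know this direction, the more downhill the earlier the saddle point, as the Hammond postulate. On a next step of this step's class allow for 4 points to either side of the class's median: eight of ten or more of its steps lie within that; less far the lower that next step's reaction energy.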